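`C[C@H:9](c1ccc(C(F)(F)F)cc1)/[CH:1]=[CH:7]\[CH:2]=[CH2:4]`

Let us begin with what stands on the board. C9 carries a hydrogen, H9, along with a methyl group and a phenyl ring that bears a trifluoromethyl group opposite the point of attachment. C9 is also bonded to C1, and from there a chain runs through C7 and C2 to C4, a methylene end. C1-C7 and C2-C4 are drawn double, and C7-C2 is drawn single. Here is the step as drawn: `C[C@H:9](c1ccc(C(F)(F)F)cc1)/[CH:1]=[CH:7]\[CH:2]=[CH2:4]>>C/[C:9](c1ccc(C(F)(F)F)cc1)=[CH:1]/[CH:7]=[CH:2]\[CH3:4]`.

As drawn, from left to right, this step is a [1,5]-sigmatropic hydrogen shift.

Reading across the arrow, H9-C9 breaks and H9-C4 forms. C9-C1 and C7-C2 each rise to a double bond, while C1-C7 and C2-C4 each drop to a single bond. How high is the saddle point between these two structures? And how far does that barrier differ from one level to another?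

The saddle point and the minima on both sides are optimised at B3LYP-D3(BJ)/def2-SVP in gas phase, and every other level is a single point on those geometries. One convention for the board: unless the sentence names something else, read every energy as electronic energy at B3LYP-D3(BJ)/def2-SVP in the gas phase and every barrier as measured from the reactant at its lowest located minimum.

We start with the two levels that keep the functional of the geometry and change the basis set. With B3LYP-D3(BJ)/def2-SVP as the reference, B3LYP-D3(BJ)/6-31G(d)//B3LYP-D3(BJ)/def2-SVP moves the barrier, counted from the reactant at its lowest located minimum, by no more than 0.8 kcal/mol, in electronic energy in the gas phase: the two values count as about the same. Now the second basis set. With B3LYP-D3(BJ)/def2-SVP as the reference, B3LYP-D3(BJ)/def2-TZVP//B3LYP-D3(BJ)/def2-SVP gives a barrier, counted from the reactant at its lowest located minimum, that is 1.7 kcal/mol higher, in electronic energy in the gas phase. Next we hold the basis set of the geometry and change the functional. With B3LYP-D3(BJ)/def2-SVP as the reference, PBE0-D3(BJ)/def2-SVP//B3LYP-D3(BJ)/def2-SVP gives a barrier, counted from the reactant at its lowest located minimum, that is 2.1 kcal/mol lower, in electronic energy in the gas phase. The remaining level changes both functional and basis set. With B3LYP-D3(BJ)/def2-SVP as the reference, ωB97X-D/6-311+G(d,p)//B3LYP-D3(BJ)/def2-SVP gives a barrier, counted from the reactant at its lowest located minimum, that is 4.0 kcal/mol higher, in electronic energy in the gas phase.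

Those are the shifts; now for the barriers themselves. Starting from the geometry's own level and taking the others in the same order, the barrier in electronic energy above the reactant at its lowest located minimum in the gas phase, always with the saddle point and the minima on both sides as optimised at B3LYP-D3(BJ)/def2-SVP, comes to 33.3 kcal/mol at B3LYP-D3(BJ)/def2-SVP, 34.1 kcal/mol at B3LYP-D3(BJ)/6-31G(d), 35.0 kcal/mol at B3LYP-D3(BJ)/def2-TZVP, 31.2 kcal/mol at PBE0-D3(BJ)/def2-SVP and 37.3 kcal/mol at ωB97X-D/6-311+G(d,p).

There remains the other end of the step, where C9-C1 and C7-C2 are the drawn double bonds. How does the product lie against the reactant? For the level of the geometry, the calculation finds a reaction energy that comes to -6.6 kcal/mol in electronic energy between the reactant and the product, each at its lowest located minimum at B3LYP-D3(BJ)/def2-SVP in the gas phase. Keeping the same order, we next have a reaction energy that comes to -7.6 kcal/mol in electronic energy between the reactant and the product, each at its lowest located minimum at B3LYP-D3(BJ)/6-31G(d)//B3LYP-D3(BJ)/def2-SVP in the gas phase. Then comes a reaction energy that comes to -6.3 kcal/mol in electronic energy between the reactant and the product, each at its lowest located minimum at B3LYP-D3(BJ)/def2-TZVP//B3LYP-D3(BJ)/def2-SVP in the gas phase. The fourth entry on the board is a reaction energy that comes to -7.1 kcal/mol in electronic energy between the reactant and the product, each at its lowest located minimum at PBE0-D3(BJ)/def2-SVP//B3LYP-D3(BJ)/def2-SVP in the gas phase. We close the column with a reaction energy that comes to -5.1 kcal/mol in electronic energy between the reactant and the product, each at its lowest located minimum at ωB97X-D/6-311+G(d,p)//B3LYP-D3(BJ)/def2-SVP in the gas phase.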